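`C/[N+:6]([CH2-:4])=[CH:5]\C#N.CCO[C:3]#[CH:1]`

Take C5-C1, C4-C3 and C1-C3 in the reaction as drawn, `C/[N+:6]([CH2-:4])=[CH:5]\C#N.CCO[C:3]#[CH:1]>>CCO[C:3]1=[CH:1][C@H:5](C#N)[N:6](C)[CH2:4]1`: which of these bonds are made, and which is present on both sides?

As drawn, from left to right, this step is a 1,3-dipolar cycloaddition of an azomethine ylide to an alkyne.

What are the two molecules on the left? The ylide `[CH2-:4]/[N+:6](C)=[CH:5]/C#N` is a chain of three heavy atoms, C4, N6 and C5, with a methyl group on N6. C4 is a methylene end with a formal negative charge. N6 has a formal positive charge and a double bond to the cyano-bearing carbon, C5, which also carries one hydrogen. The alkyne `[CH:1]#[C:3]OCC` has its triple bond between C1 and C3: C1 carries a hydrogen, and C3 carries an ethoxy group through its oxygen.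

What stands on the right? The product `CCOC1=C[C@H](C#N)N(C)C1` is one molecule with a five-membered ring of four carbons and one nitrogen, and it has no formal charge.

Which bonds are new, and which are gone? C5-C1 forms, and C4-C3 forms. No atom leaves either partner, and no bond is lost outright. C1-C3 is a double bond in the product, and the carbon-nitrogen double bond of the ylide is a single bond there.

What does the drawing give C5? It has one configuration, with hydrogen, the cyano carbon, N6 and C1 as its four neighbours.

Electronic energies in the gas phase are used throughout; one set of geometries, optimised at B3LYP-D3(BJ)/def2-SVP, serves both levels; reaction energies are differences between the separate, relaxed molecules of the two sides.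

From M06-2X/def2-TZVP to ωB97M-V/def2-TZVP this step's reaction energy goes from -82.6 kcal/mol to -88.8 kcal/mol: a shift of -6.2 kcal/mol.

Within the class, over 482 counted steps, the median shift is -5.5 kcal/mol, with eight of ten between -6.7 kcal/mol and -4.3 kcal/mol; this step is among those counted and lies inside that span.

As to a further step of the class, its reaction energy at M06-2X/def2-TZVP less 5.5 kcal/mol stands for the one at ωB97M-V/def2-TZVP, with a margin of 1.2 kcal/mol, that span's farthest reach from its median; that margin is on the change of level alone.

Worked on this step, -82.6 kcal/mol less 5.5 kcal/mol makes -88.1 kcal/mol; the calculation at ωB97M-V/def2-TZVP has -88.8 kcal/mol; the difference, 0.7 kcal/mol, is inside the margin.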